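What the forecaster could see was the drawing of the reaction, the bonds that change, the level and the medium; what it could not see was any number from the calculation. The reaction as drawn is `COc1cccc([C:3]2=[C:2](C)[CH2:9]C[CH2:8]2)c1>>COc1cccc([C:3]2=[CH:8]C[CH:9]=[C:2]2C)c1.[H][H]`.

As drawn, from left to right, this step is a loss of dihydrogen from a five-membered ring (a 1,4-elimination across the ring).

The starting material `COc1cccc([C:3]2=[C:2](C)[CH2:9]C[CH2:8]2)c1` is a five-membered ring with one double bond. That double bond joins C2, which carries a methyl group, to C3, which carries the methoxyphenyl group. C9 is the ring carbon next to C2, and C8 is the ring carbon next to C3. One ring carbon lies between those two and plays no drawn part. Each of them gives up one hydrogen, H9 from C9 and H8 from C8. The bonds H9-C9 and C8-H8 break, and H9-H8 forms. The products are the diene `COc1cccc([C:3]2=[CH:8]C[CH:9]=[C:2]2C)c1` and dihydrogen, `[H][H]`. In the drawing, C2-C3 drops to a single bond, while C9-C2 and C3-C8 rise to double bonds.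

The forecaster reasoned that two carbon-hydrogen bonds must be largely broken. It expected only one hydrogen-hydrogen bond and some extra carbon-carbon pi bonding to pay for that. The forecaster thought the methoxyphenyl and methyl groups should help a little. It concluded that the cost of breaking the two carbon-hydrogen bonds would still dominate the barrier. The forecaster reasoned that the step would be uphill, so the transition state should be late and resemble the products. It expected both carbon-hydrogen bonds to be stretched far beyond their normal lengths. It also expected the two to be nearly equally advanced, with C8-H8 slightly the longer, since the aryl-bearing side should develop conjugation more strongly.

Energies come first. Energies are given in electronic energy at B3LYP-D3(BJ)/def2-SVP in the gas phase and a barrier is counted from the reactant at its lowest located minimum, unless something else is named. For the overall change the calculation puts a 33.4 kcal/mol reaction energy at B3LYP-D3(BJ)/def2-SVP in the gas phase, in electronic energy, between the separate, relaxed molecules of the two sides. The climb to the saddle point comes out as a 60.9 kcal/mol barrier at B3LYP-D3(BJ)/def2-SVP in the gas phase, in electronic energy, above the reactant at its lowest located minimum. The blind forecast of 60.0 kcal/mol for the barrier in electronic energy above the reactant at its lowest located minimum at B3LYP-D3(BJ)/def2-SVP in the gas phase was 0.9 kcal/mol too low, which counts as a hit. The path runs in one stage.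

Now the geometry of the two bonds that break. The starting structure has H9-C9 measuring 1.11 Å at the reactant end of the path and C8-H8 measuring 1.11 Å. On the methyl side, the optimised saddle structure has H9-C9 measuring 1.59 Å at the transition state. The forecast of 1.48 Å for H9-C9 was 0.11 Å too short. The aryl side of that structure has C8-H8 measuring 1.57 Å, and the forecast of 1.52 Å for C8-H8 was 0.05 Å too short, which counts as a hit. The new bond between the two hydrogens comes in with H9-H8 measuring 0.99 Å, to be set beside H9-H8 measuring 0.76 Å at the product end of the path.

What does the saddle structure look like overall? For this question, the charges are IAO charges and the bond orders are of Wiberg's kind, in the IAO basis. The three bonds to hydrogen stand at H9-H8 with a bond order of 0.49 at the transition state, H9-C9 with a bond order of 0.39 and C8-H8 with a bond order of 0.40. Inside the ring the calculation shows C9-C2 with a bond order of 1.38, C3-C8 with a bond order of 1.34 and C2-C3 with a bond order of 1.40. On the two departing hydrogens, the starting structure has a charge of 0.12 e on H9 at the reactant end of the path and a charge of 0.12 e on H8. The saddle structure has a charge of 0.01 e on H9 at the transition state and a charge of 0.00 e on H8. Along the path H9-C9 and C8-H8 change together. Counted as progress, H9-C9 has made 59% of its change in bond order at the transition state, and C8-H8 has made 57% of its change in bond order. For the new bond, H9-H8 has made 49% of its change in bond order. The three forming and breaking bonds have made 55% of their change in bond order on average. The blind forecast that the transition state would be late does not hold: this is a central transition state.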